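The starting structure `[CH2:3]=[CH:4]/[C:6](=[CH:9]\[CH:2]=[CH:11]/[CH3:10])c1ccccc1` is a conjugated chain with a methyl group at one end and two groups on the carbon at the other. C6 bears a phenyl group and a vinyl group and is joined by a double bond to C9. C9 is bonded to C2, C2 is joined by a double bond to C11, and C11 carries the methyl carbon C10. One of the hydrogens on C10 is named H10. The vinyl group on C6 consists of C4, bonded to C6, and the terminal methylene carbon C3.

Both paths take H10 away from C10, and the fork lies in where it goes. The one-five hydrogen shift to Z-alkene path is written `C=C/[C:6](c1ccccc1)=[CH:9]\[CH:2]=[CH:11]/[CH3:10]>>C=C[C@@H:6](c1ccccc1)/[CH:9]=[CH:2]\[CH:11]=[CH2:10]`. Here the H10-C10 bond breaks and a new H10-C6 bond forms. C10-C11 and C2-C9 each rise to a double bond, while C11-C2 and C9-C6 each drop to a single bond. C6 then bears the former H10, the phenyl group, the vinyl group and C9, as drawn in `C=C/C=C\[C@@H](C=C)c1ccccc1`. The one-seven hydrogen shift to EZ-alkenes path is written `c1ccc(/[C:6]([CH:4]=[CH2:3])=[CH:9]/[CH:2]=[CH:11]\[CH3:10])cc1>>c1ccc([C:6](=[CH:4]/[CH3:3])/[CH:9]=[CH:2]\[CH:11]=[CH2:10])cc1`. H10-C10 breaks here as well, and the new bond is H10-C3, at the terminal carbon of the vinyl group. The four chain bonds change in the same way as on the other path. The vinyl group takes part too: C6-C4 rises to a double bond and C4-C3 drops to a single bond. C6 keeps three neighbours, and C3 becomes a methyl carbon in `C=C/C=C\C(=C/C)c1ccccc1`.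

From these structures one would expect the two paths to part at the receiving carbon. The forecaster reasoned that C6 would turn tetrahedral as H10 arrived there. The forecaster reasoned that this change would pull the phenyl group out of conjugation with the remaining diene and would leave a skipped, less stabilised product. In the forecaster's view the transition state would already carry part of that loss. The forecaster pictured a helical loop for the other shift, and it thought that the longer chain would twist easily. The forecaster expected a fully conjugated product on that path, with an unhindered terminal methylene as the receiving carbon. The forecaster expected that the one-seven shift would have the lower barrier, and it guessed the size of the gap as well.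

Barriers are counted from the reactant at its lowest located minimum; unless something else is named they are given in electronic energy, in the gas phase, at ωB97M-V/def2-TZVP//B3LYP-D3(BJ)/def2-SVP. The blind forecast that the one-seven hydrogen shift to EZ-alkenes path would have the lower barrier holds: the barrier in electronic energy above the reactant at its lowest located minimum at ωB97M-V/def2-TZVP//B3LYP-D3(BJ)/def2-SVP in the gas phase on the one-seven hydrogen shift to EZ-alkenes path, 29.4 kcal/mol, is lower than that on the one-five hydrogen shift to Z-alkene path, 42.4 kcal/mol. On the size of the gap, the blind forecast of 8.0 kcal/mol for the gap by which the one-seven hydrogen shift to EZ-alkenes path would lie below the other, both barriers taken in electronic energy above the reactant at its lowest located minimum at ωB97M-V/def2-TZVP//B3LYP-D3(BJ)/def2-SVP in the gas phase, came out 5.0 kcal/mol too small.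

The one-seven hydrogen shift to EZ-alkenes path is favoured over the one-five hydrogen shift to Z-alkene path, of the paths computed, and the barrier in electronic energy above the reactant at its lowest located minimum at ωB97M-V/def2-TZVP//B3LYP-D3(BJ)/def2-SVP in the gas phase of the one-seven hydrogen shift to EZ-alkenes path lies 13.0 kcal/mol below that of the one-five hydrogen shift to Z-alkene path. The barrier in electronic energy above the reactant at its lowest located minimum at B3LYP-D3(BJ)/def2-SVP in the gas phase on the one-seven hydrogen shift to EZ-alkenes path, 23.8 kcal/mol, is lower than that on the one-five hydrogen shift to Z-alkene path, 40.9 kcal/mol. Turning to the products, the reaction energy in electronic energy between the separate, relaxed molecules of the two sides at ωB97M-V/def2-TZVP//B3LYP-D3(BJ)/def2-SVP in the gas phase on the one-five hydrogen shift to Z-alkene path, 7.1 kcal/mol, is higher than that on the one-seven hydrogen shift to EZ-alkenes path, 1.0 kcal/mol.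

Two questions remain on the transition states: how far H10 has moved, and what the charges show. The bond orders are of Wiberg's kind, in the IAO basis and the charges are IAO charges, at B3LYP-D3(BJ)/def2-SVP. The transition state is central in both paths. On the shift to C6, H10-C6 at the transition state of the one-five hydrogen shift to Z-alkene path, 1.45 Å, and H10-C10, 1.45 Å, are about the same. On the shift to C3, H10-C3 at the transition state of the one-seven hydrogen shift to EZ-alkenes path, 1.37 Å, and H10-C10, 1.37 Å, are about the same, and at the transition state of the one-seven hydrogen shift to EZ-alkenes path, H10-C10 and H10-C3 are about equally far along. The two paths are about the same in the charge on H10 and the charge on C10, all at the transition state. At the receiving carbons the calculation has -0.07 e on C6 at the transition state of the one-five hydrogen shift to Z-alkene path and -0.33 e on C3 at the transition state of the one-seven hydrogen shift to EZ-alkenes path. Set side by side, H10-C10 at the transition state of the one-five hydrogen shift to Z-alkene path, 1.45 Å, is longer than that bond at the transition state of the one-seven hydrogen shift to EZ-alkenes path, 1.37 Å.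

Does the H10-C10 distance at the transition state go with the barrier in this pair?

In this pair the lower barrier in electronic energy above the reactant at its lowest located minimum at ωB97M-V/def2-TZVP//B3LYP-D3(BJ)/def2-SVP in the gas phase goes with the shorter H10-C10 distance at the transition state.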